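I start with what is drawn. One partner is `COC(=O)[CH:5]=[N+:8]=[N-:4]`. C5 carries one hydrogen and the methyl ester group, and it is tied to N8, which is tied to the terminal N4. The other partner is `C1[CH:6]=[CH:1]1`, a ring of three carbons in which C6 and C1 share the double bond and one methylene joins them. The product is `COC(=O)[C@@H:5]1[N:8]=[N:4][C@H:1]2C[C@@H:6]12`. I commit to the bond list. C5-C6 forms. N4-C1 forms. C6-C1 drops to a single bond, and so does C5-N8. The three-membered ring stays, and a new ring is fused onto it. At the saddle point the reacting atoms form a ring of five atoms, and the ester carbonyl group is s-trans to the reacting C5-N8 double bond.

How high should the climb be? The forecaster reasoned that the ester group pulls electron density out of the diazo partner. It reasoned that the small ring's bent double bond is high in energy and should pair well with such a partner. The barrier was therefore expected to be low for a ring closure of this kind. For the reaction energy, the forecaster argued that two pi bonds would be traded for two sigma bonds. It thought that the extra burden of a double bond inside a three-membered ring should vanish as well. The step should thus release a lot of energy.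

Now I need an energy, and I fix the convention: the level is ωB97M-V/def2-TZVP//B3LYP-D3(BJ)/def2-SVP in the gas phase and the energies are given in electronic energy, unless something else is named; a barrier is counted from the separated molecules. The saddle point stands at a barrier in electronic energy above the separated molecules at ωB97M-V/def2-TZVP//B3LYP-D3(BJ)/def2-SVP in the gas phase that comes to 12.4 kcal/mol. Against that number, the blind forecast of 9.0 kcal/mol for the barrier in electronic energy above the separated molecules at ωB97M-V/def2-TZVP//B3LYP-D3(BJ)/def2-SVP in the gas phase lies 3.4 kcal/mol under the calculated value. The product side comes next, with a reaction energy of -58.4 kcal/mol in electronic energy between the separate, relaxed molecules of the two sides at ωB97M-V/def2-TZVP//B3LYP-D3(BJ)/def2-SVP in the gas phase. The blind forecast of -50.0 kcal/mol for the reaction energy in electronic energy between the separate, relaxed molecules of the two sides at ωB97M-V/def2-TZVP//B3LYP-D3(BJ)/def2-SVP in the gas phase lies 8.4 kcal/mol over the calculated value.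

That was one zero. From where else can I count? The two partners form a complex, and from there I get a barrier in electronic energy above the complex of the two partners at ωB97M-V/def2-TZVP//B3LYP-D3(BJ)/def2-SVP in the gas phase that comes to 15.9 kcal/mol. At the geometry's own level, counted from the complex of the two partners the barrier in electronic energy at B3LYP-D3(BJ)/def2-SVP in the gas phase is 4.9 kcal/mol higher than counted from the separated molecules. One caution: in a basis of this size each partner borrows the other's basis functions once the two are close, which lowers the complex and the transition state by a few kcal/mol against the separated molecules (basis-set superposition).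

Then the level. Keeping the structures of the saddle point and of the minima on both sides as B3LYP-D3(BJ)/def2-SVP gave them, the barrier in electronic energy above the separated molecules in the gas phase is 8.8 kcal/mol at B3LYP-D3(BJ)/def2-SVP, 14.2 kcal/mol at B3LYP/6-31G(d), 13.7 kcal/mol at M06-2X/def2-TZVP, 8.1 kcal/mol at PBE0-D3(BJ)/def2-SVP and 12.4 kcal/mol at ωB97M-V/def2-TZVP. I take the shifts one at a time: set against B3LYP-D3(BJ)/def2-SVP, B3LYP/6-31G(d)//B3LYP-D3(BJ)/def2-SVP raises the barrier, counted from the separated molecules, by 5.3 kcal/mol, both in electronic energy in the gas phase. Next, set against B3LYP-D3(BJ)/def2-SVP, M06-2X/def2-TZVP//B3LYP-D3(BJ)/def2-SVP raises the barrier, counted from the separated molecules, by 4.9 kcal/mol, both in electronic energy in the gas phase. Finally, set against B3LYP-D3(BJ)/def2-SVP, PBE0-D3(BJ)/def2-SVP//B3LYP-D3(BJ)/def2-SVP moves the barrier, counted from the separated molecules, by 0.8 kcal/mol, which counts as about the same, both in electronic energy in the gas phase.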